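Which bonds have to be made and broken, and between which labelled atoms, is read from the reaction as drawn: `C[C:6](=[O:4])[C:7](c1ccncc1)=[C:2]=[O:5].C[CH:8]=[O:3]>>C[C:6]1=[C:7](c2ccncc2)[C:2](=[O:5])[O:3][C@H:8](C)[O:4]1`. The step drawn here, read from left to right, is a [4+2] cycloaddition of an alpha-oxoketene with a carbonyl compound to a 1,3-dioxin-4-one.

Two bonds form, O4-C8 and C2-O3, and no bond breaks outright. In the ketene `C[C:6](=[O:4])[C:7](=[C:2]=[O:5])c1ccncc1`, C2 stands between C7 and O5, with a double bond to each. C7 carries two further groups: a pyridine ring, bonded through the ring carbon opposite the nitrogen, and the acetyl carbon C6. C6 bears a methyl group and its carbonyl oxygen O4. The other molecule, `C[CH:8]=[O:3]`, is acetaldehyde, in which C8 bears a hydrogen, a methyl group and the carbonyl oxygen O3. The atoms O4, C6, C7 and C2 make up the four-atom component of the reaction, and O3 and C8 make up the two-atom component. The new bonds join the ends of these two components: O4 binds to C8, and O3 binds to C2. Within the four-atom component, C6-C7 rises to a double bond, O4-C6 drops to a single bond, and C7-C2 drops to a single bond. In the aldehyde, C8-O3 drops to a single bond. The pyridine ring and the two methyl groups carry no changing bond.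

The product `C[C:6]1=[C:7](c2ccncc2)[C:2](=[O:5])[O:3][C@H:8](C)[O:4]1` has a new six-membered ring with two ring oxygens. In that ring, C8 now bears both O3 and O4 and is a stereocentre, and C2 bears O3 beside its carbonyl oxygen O5.

Counted from the complex of the two partners: electronic energies, gas phase, geometries from B3LYP-D3(BJ)/def2-SVP throughout. From the separated molecules this step's barrier at B3LYP/def2-SVP reads 6.4 kcal/mol; they first bind to a complex 3.5 kcal/mol below them, and from that complex the barriers here are counted. The depth of the complex is no sharp number here: in a double-zeta basis close partners borrow each other's basis functions, and that lowers both the complex and the transition state by a few kcal/mol against the separated molecules. This step's barrier is 9.9 kcal/mol at B3LYP/def2-SVP and 9.2 kcal/mol at B3LYP-D3(BJ)/def2-SVP: it moves by -0.7 kcal/mol. That move has a median of -0.7 kcal/mol in its class (248 steps computed alike) and runs from -1.7 kcal/mol to +1.4 kcal/mol in eight of ten: this step lies inside that span. The barrier at B3LYP/def2-SVP with the class's median added came within 2.1 kcal/mol of the barrier at B3LYP-D3(BJ)/def2-SVP in eight of ten or more of these steps: allow for as much on a next step of the class. On this step itself 9.9 kcal/mol with the median added gives 9.2 kcal/mol, 0.0 kcal/mol from the 9.2 kcal/mol at B3LYP-D3(BJ)/def2-SVP: within that allowance; with nothing added the two barriers lie 0.7 kcal/mol apart; this step is itself among the 248 steps counted.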